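Start with what sits on the reacting atoms in `CO[C@@H:3]1[CH:4]=[CH:7][O:8]1>>CO/[CH:3]=[CH:4]/[CH:7]=[O:8]`. On the left, C3 carries the methoxy group and one hydrogen, and it is bonded to the ring oxygen O8. C4 and C7 each carry one hydrogen and share the ring double bond. C7 is also bonded to O8, so the ring has four atoms. Reading across to the right, O8-C3 breaks and C7-C4 drops to a single bond. O8-C7 rises to a double bond, and C4-C3 rises to a double bond. The methoxy group stays on C3 at one end of the open chain, and C7 becomes the aldehyde carbon at the other end.

As drawn, from left to right, this step is a four-electron ring opening of a 2H-oxete.

From these structures one would expect a strong carbonyl and a conjugated chain to pay for opening the ring. The forecaster reasoned that the parent ring without the methoxy group would serve as the baseline for both numbers. It reasoned that the methoxy oxygen should stabilise positive character developing at C3 as O8-C3 stretches, so the barrier should come out under that of the parent ring. The methoxy group at the other end of the product chain should pair with the aldehyde, and that pairing should make the reaction energy more negative than for the parent ring.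

Now for the numbers: energies are given in electronic energy at ωB97M-V/def2-TZVP//B3LYP-D3(BJ)/def2-SVP in the gas phase, unless something else is named, and a barrier is counted from the reactant at its lowest located minimum. The calculation finds a barrier of 13.2 kcal/mol in electronic energy above the reactant at its lowest located minimum at ωB97M-V/def2-TZVP//B3LYP-D3(BJ)/def2-SVP in the gas phase. The blind forecast of 20.0 kcal/mol for the barrier in electronic energy above the reactant at its lowest located minimum at ωB97M-V/def2-TZVP//B3LYP-D3(BJ)/def2-SVP in the gas phase lies 6.8 kcal/mol over the calculated value.

A synthetic chemist thinks about this climb in other kinds of energy too. The first correction to the bare number gives a barrier of 12.0 kcal/mol in electronic energy with zero-point energy above the reactant at its lowest located minimum at ωB97M-V/def2-TZVP//B3LYP-D3(BJ)/def2-SVP in the gas phase. Next comes a barrier of 12.0 kcal/mol in enthalpy above the reactant at its lowest located minimum at ωB97M-V/def2-TZVP//B3LYP-D3(BJ)/def2-SVP in the gas phase. One rung on stands a barrier of 11.8 kcal/mol in free energy (harmonic, 1 atm) above the reactant at its lowest located minimum at ωB97M-V/def2-TZVP//B3LYP-D3(BJ)/def2-SVP in the gas phase.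

The treatment of low modes after Grimme gives each vibration an entropy between that of a harmonic oscillator and that of a free rotor, closer to the rotor the softer the vibration, while zero-point energy and enthalpy stay harmonic. With that treatment the saddle point sits at a barrier of 11.9 kcal/mol in free energy (low modes after Grimme, 1 atm) above the reactant at its lowest located minimum at ωB97M-V/def2-TZVP//B3LYP-D3(BJ)/def2-SVP in the gas phase. The standard state comes last, with a barrier of 11.8 kcal/mol in free energy (harmonic, 1 M) above the reactant at its lowest located minimum at ωB97M-V/def2-TZVP//B3LYP-D3(BJ)/def2-SVP in the gas phase. Both choices together bring us to a barrier of 11.9 kcal/mol in free energy (low modes after Grimme, 1 M) above the reactant at its lowest located minimum at ωB97M-V/def2-TZVP//B3LYP-D3(BJ)/def2-SVP in the gas phase.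

Then on to the open chain. At the end of the path stands a reaction energy in electronic energy between the minima at the two ends of the path at ωB97M-V/def2-TZVP//B3LYP-D3(BJ)/def2-SVP in the gas phase that comes to -26.1 kcal/mol. The geometry method on its own offers a reaction energy in electronic energy between the minima at the two ends of the path at B3LYP-D3(BJ)/def2-SVP in the gas phase that comes to -31.6 kcal/mol. The calculation also holds a reaction energy in electronic energy between the separate, relaxed molecules of the two sides at ωB97M-V/def2-TZVP//B3LYP-D3(BJ)/def2-SVP in the gas phase that comes to -27.3 kcal/mol. On the energy of the whole step, the blind forecast of -28.0 kcal/mol for the reaction energy in electronic energy between the separate, relaxed molecules of the two sides at ωB97M-V/def2-TZVP//B3LYP-D3(BJ)/def2-SVP in the gas phase lies 0.7 kcal/mol under the calculated value and counts as a hit.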